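`C[C@@:2](c1ccccc1F)([CH2:9][CH:6]=[CH2:4])[CH:8]=[CH2:7]`

The bonds to watch are C4-C7 and C9-C2, in this reaction: `C[C@@:2](c1ccccc1F)([CH2:9][CH:6]=[CH2:4])[CH:8]=[CH2:7]>>C/[C:2](c1ccccc1F)=[CH:8]/[CH2:7][CH2:4][CH:6]=[CH2:9]`. C4-C7 forms and C9-C2 breaks. In the same step C6-C9 rises to a double bond, C2-C8 rises to a double bond, C4-C6 drops to a single bond and C8-C7 drops to a single bond. As drawn, from left to right, this step is a Cope rearrangement. At the saddle point the reacting atoms form a ring of six atoms, in a chair.

How high is that saddle point? The question is empty until two things are known: which energy is meant, and where the count starts. So the convention comes now: here the level is ωB97M-V/def2-TZVP//B3LYP-D3(BJ)/def2-SVP in the gas phase, energies are told in electronic energy and a barrier is measured from the reactant at its lowest located minimum, save where something else is named. On that footing the calculation arrives at a barrier that comes to 38.5 kcal/mol above the reactant at its lowest located minimum, in electronic energy at ωB97M-V/def2-TZVP//B3LYP-D3(BJ)/def2-SVP in the gas phase.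

A bare electronic energy leaves out the vibrations, so what do they do to the figure? The zero-point correction brings a barrier that comes to 37.4 kcal/mol above the reactant at its lowest located minimum, in electronic energy with zero-point energy at ωB97M-V/def2-TZVP//B3LYP-D3(BJ)/def2-SVP in the gas phase. What of the thermal terms? Enthalpy comes out as a barrier that comes to 36.9 kcal/mol above the reactant at its lowest located minimum, in enthalpy at ωB97M-V/def2-TZVP//B3LYP-D3(BJ)/def2-SVP in the gas phase.

The sceptic next asks for the quantity that enters the rate constant, stated exactly, with its treatment of the vibrations and its standard state. The harmonic treatment yields a barrier that comes to 38.2 kcal/mol above the reactant at its lowest located minimum, in free energy (harmonic, 1 atm) at ωB97M-V/def2-TZVP//B3LYP-D3(BJ)/def2-SVP in the gas phase. Does the step from electronic to free energy count for anything? Going from electronic energy to free energy (harmonic, 1 atm) at B3LYP-D3(BJ)/def2-SVP in the gas phase moves the barrier, counted from the reactant at its lowest located minimum, by 0.3 kcal/mol: the two values count as about the same. Do the low modes need separate handling? Their treatment gives a barrier that comes to 38.0 kcal/mol above the reactant at its lowest located minimum, in free energy (low modes after Grimme, 1 atm) at ωB97M-V/def2-TZVP//B3LYP-D3(BJ)/def2-SVP in the gas phase. And does the standard state matter? The harmonic figure becomes a barrier that comes to 38.2 kcal/mol above the reactant at its lowest located minimum, in free energy (harmonic, 1 M) at ωB97M-V/def2-TZVP//B3LYP-D3(BJ)/def2-SVP in the gas phase, and the other stands as a barrier that comes to 38.0 kcal/mol above the reactant at its lowest located minimum, in free energy (low modes after Grimme, 1 M) at ωB97M-V/def2-TZVP//B3LYP-D3(BJ)/def2-SVP in the gas phase.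

From where else might the count begin? The path has a starting point of its own, and from it the calculation reports a barrier that comes to 36.3 kcal/mol above the minimum at the reactant end of the path, in electronic energy at ωB97M-V/def2-TZVP//B3LYP-D3(BJ)/def2-SVP in the gas phase.

Where does the step lead? The step shows a reaction energy that comes to -7.0 kcal/mol between the minima at the two ends of the path, in electronic energy at ωB97M-V/def2-TZVP//B3LYP-D3(BJ)/def2-SVP in the gas phase. It also has a reaction energy that comes to -9.0 kcal/mol between the minima at the two ends of the path, in electronic energy at B3LYP-D3(BJ)/def2-SVP in the gas phase.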